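The question is which bonds the step `Fc1c(F)c(F)c([S@:1]([S:6][CH3:4])=[O:8])c(F)c1F>>[CH2:4]=[S:6].Fc1c(F)c(F)c([S:1][OH:8])c(F)c1F` makes and breaks, and what its barrier comes to. H4-O8 has to form, while H4-C4 and S6-S1 have to break. As drawn, from left to right, this step is a syn elimination of a thiosulfinate over five centres, giving a thiocarbonyl compound and a sulfenic acid. The reactant `[CH3:4][S:6][S@:1](=[O:8])c1c(F)c(F)c(F)c(F)c1F` holds a sulfur-sulfur bond between two sulfur atoms of different kinds. S1 carries the double bond to O8, the single bond to S6 and a pentafluorophenyl ring, with fluorine on each of the five ring carbons that do not bear S1, and it is drawn as a stereocentre of defined configuration. S6 has one further neighbour, the methyl carbon C4, and H4 is one of the three hydrogens on C4. O8 is terminal and bears no hydrogen in the reactant. O8, S1, S6, C4 and H4 make an open chain there, with O8 and H4 at its two ends. At the saddle point these reacting atoms form a ring of five atoms. In `[CH2:4]=[S:6]`, C4-S6 rises to a double bond, and C4 keeps two hydrogens. In `[OH:8][S:1]c1c(F)c(F)c(F)c(F)c1F`, S1-O8 drops to a single bond, O8 bears the former H4, and S1 has the aromatic ring and O8 as its two neighbours. Both barriers count from the reactant at its lowest located minimum, at B3LYP-D3(BJ)/def2-SVP in the gas phase, with geometries and harmonic frequencies of that level; in this class one molecule passes through the saddle point. At absolute zero the vibrations still hold energy, the zero-point energy; its change up to the saddle point corrects the electronic barrier. For this step the calculation gives 16.0 kcal/mol in electronic energy and 12.6 kcal/mol with zero-point energy: its correction is -3.4 kcal/mol. Among 32 steps of this class the correction runs from -3.7 kcal/mol to -3.3 kcal/mol in four cases of five, with -3.6 kcal/mol as its median; the step told here lies inside that range. With only the electronic barrier of a further step in hand: take off 3.6 kcal/mol, keep 0.3 kcal/mol as margin; at least four of five counted steps lay inside. Tried on this step: 16.0 kcal/mol with 3.6 kcal/mol taken off comes to 12.4 kcal/mol; the calculation gives 12.6 kcal/mol: 0.2 kcal/mol off, inside the margin. A basis as small as def2-SVP describes oxidised sulfur poorly. With the geometries unchanged, a better level, ωB97M-V/def2-TZVP, gives this step an electronic barrier of 26.4 kcal/mol.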